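In `C[O:3][C:4](C)(C)[CH2:7][N:8]=O` the methoxy oxygen O3 sits on C4, a carbon that also carries two methyl groups and the methylene carbon C7. C7 in turn bears the nitroso nitrogen N8, whose other neighbour is an oxygen bound to it by a double bond. O3 and N8 are thus separated by the two carbons C4 and C7, and the chain O3, C4, C7, N8 holds every atom that takes part in the step. The products are `C[O:3][N:8]=O` and `C[C:4](C)=[CH2:7]`. To reach them, the methoxy oxygen must pass from carbon to nitrogen: O3-N8 forms, while O3-C4 breaks and N8-C7 breaks. What remains of the carbon skeleton is the alkene, in which C4-C7 rises to a double bond. At the saddle point the reacting atoms form a ring of four atoms, closed by the new contact between O3 and N8. One molecule gives two fragments in a single step.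

How high is the climb to this four-membered arrangement, what does the fragmentation cost between the two ends of the path, and how much do both numbers depend on the level at which the energies are evaluated? For the energies a convention is needed: the level is B3LYP-D3(BJ)/def2-SVP in the gas phase and the energies are given in electronic energy, unless something else is named; a barrier is counted from the minimum at the reactant end of the path. The geometry's own level yields a 46.3 kcal/mol barrier in electronic energy above the minimum at the reactant end of the path at B3LYP-D3(BJ)/def2-SVP in the gas phase. The fragmentation itself comes out with a reaction energy of 12.9 kcal/mol in electronic energy between the minima at the two ends of the path at B3LYP-D3(BJ)/def2-SVP in the gas phase.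

The optimised structures are kept as they are for what comes next. Next in line by name stands the level that differs by the dispersion term alone, and it gives a 46.7 kcal/mol barrier in electronic energy above the minimum at the reactant end of the path at B3LYP/def2-SVP//B3LYP-D3(BJ)/def2-SVP in the gas phase. For the comparison with the geometry's own level, going from B3LYP-D3(BJ)/def2-SVP to B3LYP/def2-SVP//B3LYP-D3(BJ)/def2-SVP, in electronic energy in the gas phase, moves the barrier, counted from the minimum at the reactant end of the path, by 0.4 kcal/mol, which counts as about the same. The two ends of the path are then separated by a reaction energy of 10.4 kcal/mol in electronic energy between the minima at the two ends of the path at B3LYP/def2-SVP//B3LYP-D3(BJ)/def2-SVP in the gas phase.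

The remaining level changes both the functional and the basis set. Here the computed climb is a 58.8 kcal/mol barrier in electronic energy above the minimum at the reactant end of the path at ωB97M-V/def2-TZVP//B3LYP-D3(BJ)/def2-SVP in the gas phase. The fragmentation is found with a reaction energy of 15.1 kcal/mol in electronic energy between the minima at the two ends of the path at ωB97M-V/def2-TZVP//B3LYP-D3(BJ)/def2-SVP in the gas phase. As for the barrier against the geometry's own level, going from B3LYP-D3(BJ)/def2-SVP to ωB97M-V/def2-TZVP//B3LYP-D3(BJ)/def2-SVP, in electronic energy in the gas phase, raises the barrier, counted from the minimum at the reactant end of the path, by 12.5 kcal/mol.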